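`CC/[CH:3]=[N+:8](/C)[O-:2].N#CC[C:7]#[CH:6]`

An ethyl group and one hydrogen sit on C3, and C3 is joined by a double bond to N8, which carries a methyl group and O2. N8 bears a positive formal charge and O2 a negative one. In the partner, C7 carries a methylene group with a cyano group on it, and C6, at the other end of the triple bond, carries one hydrogen. The reaction as drawn is `CC/[CH:3]=[N+:8](/C)[O-:2].N#CC[C:7]#[CH:6]>>CC[C@@H:3]1[N:8](C)[O:2][C:7](CC#N)=[CH:6]1`.

Which bonds must change? C3 and C6 are the ends of one new bond, O2 and C7 of the other: C3-C6 forms and O2-C7 forms. C3-N8 drops to a single bond, and C6-C7 stands as a double bond in the product. The product holds a five-membered ring of C3, N8, O2, C7 and C6, with the ethyl group on C3 and the methylene group with its cyano group on C7. As drawn, from left to right, this step is a 1,3-dipolar cycloaddition of a nitrone to an alkyne.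

Where was the saddle point found? The saddle point and the minima on both sides were optimised at B3LYP-D3(BJ)/def2-SVP, and at that saddle point the reacting atoms form a ring of five atoms. Every other level in this text is a single point on those structures. Two questions stay open: what barrier does each level give, and how far does each lie from the value at the geometry's own level?

How high is the barrier? Unless something else is named, barriers are counted from the separated molecules and given in electronic energy, in the gas phase, at B3LYP-D3(BJ)/def2-SVP. The saddle point comes out with a barrier of 5.9 kcal/mol above the separated molecules, in electronic energy at B3LYP-D3(BJ)/def2-SVP in the gas phase. The single points begin with a barrier of 11.6 kcal/mol above the separated molecules, in electronic energy at B3LYP/6-31G(d)//B3LYP-D3(BJ)/def2-SVP in the gas phase. Beside it stands a barrier of 4.9 kcal/mol above the separated molecules, in electronic energy at B3LYP-D3(BJ)/6-31G(d)//B3LYP-D3(BJ)/def2-SVP in the gas phase. Another functional enters with a barrier of 10.2 kcal/mol above the separated molecules, in electronic energy at M06-2X/6-311+G(d,p)//B3LYP-D3(BJ)/def2-SVP in the gas phase, and the same functional with another basis set gives a barrier of 11.9 kcal/mol above the separated molecules, in electronic energy at M06-2X/def2-TZVP//B3LYP-D3(BJ)/def2-SVP in the gas phase. The series closes with a barrier of 8.5 kcal/mol above the separated molecules, in electronic energy at ωB97X-D/def2-SVP//B3LYP-D3(BJ)/def2-SVP in the gas phase.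

What do the same levels give for the two sides of the step, the product against the separated reactants? The calculation arrives at a reaction energy of -53.0 kcal/mol between the separate, relaxed molecules of the two sides, in electronic energy at B3LYP-D3(BJ)/def2-SVP in the gas phase. The single points, in the same order as for the barriers, give a reaction energy of -48.5 kcal/mol between the separate, relaxed molecules of the two sides, in electronic energy at B3LYP/6-31G(d)//B3LYP-D3(BJ)/def2-SVP in the gas phase and then a reaction energy of -54.9 kcal/mol between the separate, relaxed molecules of the two sides, in electronic energy at B3LYP-D3(BJ)/6-31G(d)//B3LYP-D3(BJ)/def2-SVP in the gas phase. The next two levels bring a reaction energy of -52.2 kcal/mol between the separate, relaxed molecules of the two sides, in electronic energy at M06-2X/6-311+G(d,p)//B3LYP-D3(BJ)/def2-SVP in the gas phase and a reaction energy of -51.1 kcal/mol between the separate, relaxed molecules of the two sides, in electronic energy at M06-2X/def2-TZVP//B3LYP-D3(BJ)/def2-SVP in the gas phase. The series closes here with a reaction energy of -58.2 kcal/mol between the separate, relaxed molecules of the two sides, in electronic energy at ωB97X-D/def2-SVP//B3LYP-D3(BJ)/def2-SVP in the gas phase.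

That leaves the distance of each single point from the geometry's own level, barrier by barrier, in the same order. With B3LYP-D3(BJ)/def2-SVP as the reference, B3LYP/6-31G(d)//B3LYP-D3(BJ)/def2-SVP gives a barrier, counted from the separated molecules, that is 5.7 kcal/mol higher, in electronic energy in the gas phase. For the next level, with B3LYP-D3(BJ)/def2-SVP as the reference, B3LYP-D3(BJ)/6-31G(d)//B3LYP-D3(BJ)/def2-SVP moves the barrier, counted from the separated molecules, by no more than 1.0 kcal/mol, in electronic energy in the gas phase: the two values count as about the same. Turning to the next functional, with B3LYP-D3(BJ)/def2-SVP as the reference, M06-2X/6-311+G(d,p)//B3LYP-D3(BJ)/def2-SVP gives a barrier, counted from the separated molecules, that is 4.3 kcal/mol higher, in electronic energy in the gas phase. For its second basis set, with B3LYP-D3(BJ)/def2-SVP as the reference, M06-2X/def2-TZVP//B3LYP-D3(BJ)/def2-SVP gives a barrier, counted from the separated molecules, that is 6.0 kcal/mol higher, in electronic energy in the gas phase. And for the level that closes the series, with B3LYP-D3(BJ)/def2-SVP as the reference, ωB97X-D/def2-SVP//B3LYP-D3(BJ)/def2-SVP gives a barrier, counted from the separated molecules, that is 2.6 kcal/mol higher, in electronic energy in the gas phase.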